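In all three cases taken up here, a substituted benzene ring is joined by one carbon-carbon single bond to a ring of a fused bicyclic system. Each shows the passage of two joined aromatic rings through a common plane. Every bond stays in place throughout, and the start and end share one drawing. OrbMol v2 (a neural network potential) provided both geometries and energies.

Molecule A, `[c:6]1(c2cc(c(OC)cc2[nH][c:1]([CH3:3])[c:9]1-[c:4]1[cH:8]ccc[c:7]1[O:5]C(F)(F)F)Cl)=O`, is a quinolone: a benzene ring carrying a methoxy group and a chlorine atom is fused to a six-membered ring that holds a ring nitrogen bearing hydrogen and a ketone. C9 of that ring is bonded to C4 of the benzene ring. Of the four atoms beside the axis of molecule A, C6 bears a carbonyl oxygen, C1 bears a methyl group, C8 bears a hydrogen and C7 bears an ether oxygen. The ether oxygen on that benzene ring carries a trifluoromethyl group. Going through the plane brings C1 of molecule A past C8 and C6 past C7.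

Molecule B, `C1(C)(C)O[C@@H](CO[c:14]2[c:17]([c:10](-[c:11]3[cH:18]cncc3)c3ccccc3n2)-[c:16]2[c:12](ccc[cH:13]2)[CH3:15])CO1`, is a quinoline whose C17 is bonded to C16 of a benzene ring. Around C16-C17 of molecule B, C13 bears a hydrogen, C12 bears a methyl group, C10 bears an aryl ring and C14 bears an ether oxygen. The ring on C10 is a pyridine attached through C11, and the ring nitrogen of the quinoline is bonded to C14. The ether chain on C14 ends in a five-membered ring with two oxygen atoms and two methyl groups on one carbon. Going through the plane brings C12 of molecule B past C10 and C13 past C14.

Molecule C, `FC(O[c:21]1[c:19]([cH:26]c(CCC(O)=O)cc1)-[c:24]1[cH:23]c2c(C(CC(=O)N2C)(C)C)c[c:25]1[CH3:22])(F)F`, has a benzene ring fused to a six-membered lactam, with a methyl group on the nitrogen and two methyl groups on one ring carbon. C24 of the fused benzene ring is bonded to C19 of a second benzene ring. Around C24-C19 of molecule C, C21 bears an ether oxygen, C26 bears a hydrogen, C25 bears a methyl group and C23 bears a hydrogen. The ether oxygen carries a trifluoromethyl group, and a propanoic acid chain sits on the second ring. In the flat form of molecule C C25 lines up with C26, and C23 with C21.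

How do the three barriers rank? Barriers start from the first minimum, as gas-phase electronic energy. The calculation finds a 24.5 kcal/mol barrier for molecule A and a climb of 34.7 kcal/mol to the saddle point for molecule B. It also locates a saddle point 13.7 kcal/mol above the start for molecule C. Each barrier comes from one starting conformer only. End minus start of molecule A comes to 0.9 kcal/mol, and the two count as level; end minus start of molecule B comes to 0.2 kcal/mol, and the two count as level. End minus start of molecule C comes to 0.2 kcal/mol, and the two count as level. The barriers rise in the order molecule C, molecule A, molecule B.

The geometry along each path can now be followed from the outset to the finish. The twist of one ring against the other of molecule A reads 5° at the top, against about 70° at the outset and about 65° at the finish. The angle between the two ring planes of molecule B goes from about 85° at the outset to 9° at the top and to about 80° at the finish. At the outset the angle between the two ring planes of molecule C is about 60°, at the top 3°, at the finish about 60°. These molecules differ in more than the groups beside the axis. A turn about C7-O5 of molecule A comes with the motion. C10-C11 of molecule B turns as well on the way. One way over the top was found in each molecule, and others may exist. Where C1 of molecule A passes C8, the nearest approach is H3···H8 at 2.03 Å. Where C12 of molecule B passes C10, the nearest approach is H15···C18 at 2.48 Å. Where C25 of molecule C passes C26, the nearest approach is H22···H26 at 1.86 Å. All of these figures come from one method applied alike to the three structures. The potential imitates ωB97M-V with def2-TZVPD.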